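`[CH:3]#[CH:4].C[B:1](C)[Cl:7]`

How far, and which way, is the barrier of this step corrected, and what margin do I keep on a further step of its class?

Let us begin with the groups at the reacting atoms: B1 carries two methyl groups and Cl7, while C3 and C4 each carry one hydrogen. The whole reaction as drawn is `[CH:3]#[CH:4].C[B:1](C)[Cl:7]>>C[B:1](C)/[CH:3]=[CH:4]\[Cl:7]`. The step drawn here, read from left to right, is a haloboration of an alkyne, boron and the halogen adding to one side over four centres. One molecule is ethyne, `[CH:3]#[CH:4]`, with C3 and C4 joined by a triple bond. The other is `C[B:1](C)[Cl:7]`, a neutral boron compound in which B1 has three neighbours. The reacting atoms form a set of three bond changes: C3-B1 forms, C4-Cl7 forms, and B1-Cl7 breaks. The link between C3 and C4 is drawn triple on the left and double on the right. The product, `C[B:1](C)/[CH:3]=[CH:4]\[Cl:7]`, is an alkene in which C3 now bears the dimethylboryl group and C4 bears chlorine, with boron and chlorine drawn cis across the double bond.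

One level throughout, B3LYP-D3(BJ)/def2-SVP, geometries and harmonic frequencies included; 298.15 K, ideal gases at 1 atm each; in this class two molecules meet at the saddle point; each barrier is taken from the separated molecules. To the electronic barrier are added the changes in zero-point energy and thermal enthalpy and the entropy term, which is minus the temperature times the change in entropy. In free energy the barrier of this step reads 28.6 kcal/mol, in electronic energy 16.7 kcal/mol: they differ by the correction, +11.9 kcal/mol. Two molecules become one unit at the saddle point, so free motion turns into vibration: the entropy term alone comes to +11.7 kcal/mol. Four in five of 59 counted steps of the class show a correction from +10.4 kcal/mol to +13.9 kcal/mol, median +12.3 kcal/mol; this step's correction lies inside that range. An estimate for a further step of the class: its electronic barrier and 12.3 kcal/mol on top, give or take 1.9 kcal/mol; at least four counted steps in five bear that out. The rule's answer for this step is 29.0 kcal/mol, the calculated barrier 28.6 kcal/mol; they part by 0.4 kcal/mol: inside the margin.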